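A: Take the step as drawn: `C1(CCCCCC)C[C@@H]2[C@@](CCCC2)(C=1c1ccccc1)[C:7](c1ccccc1)=[CH2:8].C[N:9]([CH2:1])C>>C1[C@H]2[C@@](C(c3ccccc3)=C(CCCCCC)C2)([C:7]([CH2:8][CH2:1][N:9](C)C)c2ccccc2)CCC1`. C8 is the methylene end of the double bond and carries two hydrogens. C7 bears a phenyl ring and a ring carbon of the substrate that has no hydrogen.

B: And the partner?

A: C1 is the radical carbon of the dimethylaminomethyl radical. It carries two hydrogens and is bonded to N9, which bears two methyl groups.

B: Which bonds change in the drawing?

A: C8-C1 forms, and C8-C7 becomes single. In the product, C7 is the radical carbon, bonded to its phenyl ring. What happens here is an addition of a carbon radical to the unsubstituted end of a vinyl arene.

B: How high is the saddle point, then? Is there one number for it, or does it depend on the kind of energy and on where the count begins?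

A: Let us fix the terms: the scale is gas-phase electronic energy, from the separate molecules, save where noted. Both geometries and energies were taken from OrbMol v2, a neural network potential. For this saddle point the calculation gives a barrier that comes to 4.2 kcal/mol in electronic energy above the isolated molecules. The path began from one starting conformer.

B: That is the electronic energy alone. What happens in free energy, and what is done with the soft vibrations?

A: In the treatment after Grimme, each vibration's entropy lies between that of a harmonic oscillator and that of a free rotor, the softer the vibration, the closer to the rotor, while zero-point energy and enthalpy stay harmonic. On the scale of free energy (low modes after Grimme, at 298 K and 1 atm), the barrier counted from the isolated molecules lies 14.3 kcal/mol higher than in electronic energy. The step then has a barrier that comes to 18.5 kcal/mol in free energy above the isolated molecules.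

B: Two molecules meet in this step. Where else can the count begin?

A: Taken the second way, the step has a barrier that comes to 9.7 kcal/mol in electronic energy above the complex of both partners. Counting from the complex of the two partners instead of the separate molecules puts 5.5 kcal/mol on the electronic barrier. In free energy, the same choice gives a barrier that comes to 10.8 kcal/mol in free energy above the partners' complex.

B: And the product side?

A: This step has a reaction energy that comes to -18.2 kcal/mol in electronic energy from the first minimum to the last (from the complex, not from the separated molecules). The potential imitates ωB97M-V in def2-TZVPD. To match DFT on like steps, the energy of the separated reactants was raised by four tenths of a kcal/mol.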